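`[Pd:3](<-[C:4]1N(C(=C(N1C)C)C)C)([CH2:6][CH2:1]c1c(-c2nc(N)c3cc(c(OC)cc3n2)OC)cccc1)[Br:5]>>[PdH:3]<-1([Br:5])(<-[C:4]2N(C)C(=C(N2C)C)C)<-[CH:1](=[CH2:6]1)c1ccccc1-c1nc2cc(c(OC)cc2c(N)n1)OC` I begin at the amino group on the quinazoline, the fused pair of rings with two nitrogens in one of them. Two methoxy groups sit on its benzo ring. I cross the single bond from that ring system to a benzene ring. The neighbouring carbon of that ring carries C1. C1 bears H1 and joins C6, and C6 joins Pd3. My walk ends there, at the metal. The step is the loss of a beta hydrogen from a palladium alkyl to the metal. I look at what else sits on Pd3. At the start Pd3 bears a tetramethyl imidazolylidene carbene and bromide. Both geometries and energies are those of a neural network potential, OrbMol v2. Now I read the change. In the drawing Pd3-H1 forms while C1-H1 breaks; C1 joins Pd3 as part of the bound alkene. At the start H1 and C1 are held by Pd3 in an agostic contact that is not drawn. Three things stay open for me. Does H1 leave C1 early or late? Does the alkene take shape before the saddle point or after it? Do the carbene and the bromide feel the change on the metal? I take H1 first. C1-H1 is 1.21 Å at the start and 1.60 Å at the transition state. Pd3-H1 passes from 1.56 Å in the transition state to 1.53 Å at the end. The angle C1-H1-Pd3 is 89° at the saddle and 63° at the end. Then I turn to the carbon frame. Pd3-C1 is 2.26 Å at the start and 2.22 Å at the saddle point. Pd3-C6 moves from 2.02 Å at the start to 2.11 Å in the transition state and to 2.28 Å at the end. C6-C1 moves from 1.48 Å at the start to 1.41 Å at the saddle point and to 1.36 Å at the end. I finish the shape with the two ligands. Pd3-C4 runs from 2.09 Å at the start to 2.05 Å in the transition state and to 2.01 Å at the end. Pd3-Br5 passes from 2.45 Å through 2.50 Å at the saddle point to 2.56 Å. Now I turn to the energies. OrbMol v2 approximates ωB97M-V/def2-TZVPD, and a small network trained at that level on like steps corrected its electronic energies. How much climbing does this path ask of me, and where does it finish? Barriers start from the starting minimum, in gas-phase electronic energy. The path asks for a climb of 1.5 kcal/mol to the saddle point. The barrier rests on one starting conformer. The step ends 4.4 kcal/mol below its start. How far can I lean on a climb this slight? In one direction, forward or back, the barrier lies near the method's error. What do these numbers leave out? Zero-point energy is left out of the electronic energies, while a hydrogen moves in this step. Does anything on the metal rearrange after the end? On Pd3, C6 lies opposite C4 at the start and the former H1 opposite Br5 at the end; forms with the ligands rearranged were not examined. I stop with one last note to myself. Just this one step of the cycle was calculated.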